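What barrier does the step `Cl/[CH:5]=[CH:7]\[CH:3]=[CH:1]/[CH:2]=[CH2:4]>>Cl[C@@H:5]1[CH2:4][CH:2]=[CH:1][CH:3]=[CH:7]1` have in two kinds of calculation, and what does that say for a next step of its class?

The bond to be made is C4-C5, which joins the two ends of the chain; the bonds to be broken are the second bonds of the three double bonds, and all five links of the chain between those ends stay in place with a new order.

As drawn, from left to right, this step is a 6 pi electrocyclic ring closure.

The reactant is an open chain of six carbons in which three double bonds, C4-C2, C1-C3 and C7-C5, alternate with two single bonds, C2-C1 and C3-C7. One end, C4, is a methylene end with two hydrogens. The other end, C5, carries chlorine and one hydrogen. The four atoms between them, C2, C1, C3 and C7, carry one hydrogen each. As drawn, the bond C1-C3 has C2 and C7 on the same side, and the bond C7-C5 has chlorine and C3 on the same side.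

In the step, C4-C2, C1-C3 and C7-C5 each drop to a single bond, and C2-C1 and C3-C7 each rise to a double bond. The product is a chlorinated cyclohexadiene, a six-membered ring closed by the new bond C4-C5, in which C4 is a ring methylene with two hydrogens and C5 bears chlorine, one hydrogen, C4 and C7, a stereocentre drawn as one of its two mirror forms.

Both barriers are electronic energies in the gas phase, counted from the reactant at its lowest located minimum, on geometries from B3LYP-D3(BJ)/def2-SVP. 34.8 kcal/mol at B3LYP-D3(BJ)/def2-SVP, 36.7 kcal/mol at ωB97M-V/def2-TZVP: this step's barrier moves by +1.9 kcal/mol between the two. That move has a median of +1.8 kcal/mol in its class (171 steps computed alike) and runs from +1.0 kcal/mol to +3.1 kcal/mol in eight of ten: this step lies inside that span. The barrier at B3LYP-D3(BJ)/def2-SVP with the class's median added came within 1.3 kcal/mol of the barrier at ωB97M-V/def2-TZVP in eight of ten or more of these steps: allow for as much on a next step of the class. This step's own sum, 36.6 kcal/mol, misses its barrier at ωB97M-V/def2-TZVP by 0.1 kcal/mol: within the allowance.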